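Student: How high is the barrier when these two molecules close a ring, and what does the transition state look like?

Tutor: Let us begin where a forecaster began who saw only the drawn structures. The forecaster thought at once of a three-atom component meeting a two-atom component in a single ring closure. It reasoned, probably mistakenly, that the methylene end of the three-atom component should be its nucleophilic terminus, and that the phenyl-bearing carbon should be the weaker nucleophile; in a nitrile ylide like this one the ranking is usually the reverse. It reasoned that the terminal alkene carbon should be the electrophilic site of the other molecule. The forecaster concluded that the bond between these two ends should be the shorter of the forming bonds at the saddle point, and that the other bond should trail at a greater distance. The forecaster argued that the orbital gap between such partners should be small, so the barrier should be low when counted from the complex. From a low barrier it inferred that the saddle point should be early, and that both forming bonds should still be long there.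

Now to the molecules themselves, with names for them: partner A is `[CH2-:6][N+:1]#[C:5]c1ccccc1`, which bears N1, C5 and C6, and partner B is `[CH2:3]=[CH:2]C(N)=O`, which bears C2 and C3. In the drawn structures C5 carries the phenyl ring and C2 carries the amide group. C5-C2 forms and C6-C3 forms, C2-C3 drops to a single bond, and the product holds a five-membered ring with a carbon-nitrogen double bond between C5 and N1.

Take the geometry of the saddle point next. For the bond at the phenyl-bearing carbon, the optimised structure has a C5-C2 distance of 2.53 Å at the transition state. On this distance, the forecast of 2.65 Å for C5-C2 is 0.12 Å longer than the calculated value and counts as a hit. The bond at the methylene end comes out with a C6-C3 distance of 2.41 Å. The forecast of 2.18 Å for C6-C3 is 0.23 Å shorter than the calculated value.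

You also asked about the look of the transition state, and that needs a convention: the bond orders are of Wiberg's kind, in the IAO basis and the charges are IAO charges, at B3LYP-D3(BJ)/def2-SVP. In bond-order terms, C5-C2 has covered 16% of the way to its product bond order at the transition state, and C6-C3 has covered 27% of the way to its product bond order. The alkene bond of partner B shows a bond order of 1.65 for C2-C3. As for charge moving between the molecules, partner A has given up 0.17 e of charge at the transition state. Where the saddle point lies along the path is the next question, and here the blind forecast that the transition state would be early holds: the saddle point is early.

Only now do we need energies, and again a convention comes with them: the level is PBE0-D3(BJ)/def2-TZVP//B3LYP-D3(BJ)/def2-SVP in the gas phase and the energies are given in electronic energy, unless something else is named; a barrier is counted from the complex of the two partners. The ring closure ends with a reaction energy of -69.4 kcal/mol in electronic energy between the minima at the two ends of the path at PBE0-D3(BJ)/def2-TZVP//B3LYP-D3(BJ)/def2-SVP in the gas phase. For the climb you asked about, the calculation finds a barrier in electronic energy above the complex of the two partners at PBE0-D3(BJ)/def2-TZVP//B3LYP-D3(BJ)/def2-SVP in the gas phase that comes to 3.6 kcal/mol. Set against that number, the blind forecast of 8.5 kcal/mol for the barrier in electronic energy above the complex of the two partners at PBE0-D3(BJ)/def2-TZVP//B3LYP-D3(BJ)/def2-SVP in the gas phase lies 4.9 kcal/mol over the calculated value.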